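`C=[CH:5][C@H:6](O)[C:2](C)(C)[OH:7]`

Four atoms make up the ring in which the bonds change at the saddle point: C5, C6, C2 and O7. To see what they do, start from the drawn structure of the diol, `C=[CH:5][C@H:6](O)[C:2](C)(C)[OH:7]`. C6 carries a hydroxyl group and sits between the vinyl carbon C5 and the carbon C2, which holds two methyl groups and the hydroxyl oxygen O7. The whole step is `C=[CH:5][C@H:6](O)[C:2](C)(C)[OH:7]>>C[C:2](C)=[CH:6]O.C=[CH:5][OH:7]`.

Read as bonds, the change is a swap of partners across that ring. C5-O7 forms. C6-C5 breaks, and C2-O7 breaks. C2-C6 rises to a double bond. One molecule comes apart into two enols, `CC(C)=CO` and `C=[CH:5][OH:7]`, and the hydroxyl group on O7 ends up on the vinyl carbon.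

What a chemist wants to know next is plain. How high is the climb to such a saddle point? What does the fragmentation cost between the two ends of the path? And how does each number depend on the level that is named beside it?

A word on conventions comes before any energy: barriers are counted from the minimum at the reactant end of the path; unless something else is named they are given in electronic energy, in the gas phase, at B3LYP-D3(BJ)/def2-SVP. The saddle point and the minima on both sides were optimised at that level, and every other level is a single point on those structures.

At the geometry's own level the calculation finds a 73.1 kcal/mol barrier in electronic energy above the minimum at the reactant end of the path at B3LYP-D3(BJ)/def2-SVP in the gas phase. For the fragmentation itself it returns a reaction energy of 11.4 kcal/mol in electronic energy between the minima at the two ends of the path at B3LYP-D3(BJ)/def2-SVP in the gas phase.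

The next level to look at yields an 82.0 kcal/mol barrier in electronic energy above the minimum at the reactant end of the path at M06-2X/def2-TZVP//B3LYP-D3(BJ)/def2-SVP in the gas phase. As a shift, set against B3LYP-D3(BJ)/def2-SVP, M06-2X/def2-TZVP//B3LYP-D3(BJ)/def2-SVP raises the barrier, counted from the minimum at the reactant end of the path, by 8.8 kcal/mol, both in electronic energy in the gas phase. The two enols come with a reaction energy of 15.6 kcal/mol in electronic energy between the minima at the two ends of the path at M06-2X/def2-TZVP//B3LYP-D3(BJ)/def2-SVP in the gas phase.

The remaining level has a 78.9 kcal/mol barrier in electronic energy above the minimum at the reactant end of the path at ωB97M-V/def2-TZVP//B3LYP-D3(BJ)/def2-SVP in the gas phase. Here, set against B3LYP-D3(BJ)/def2-SVP, ωB97M-V/def2-TZVP//B3LYP-D3(BJ)/def2-SVP raises the barrier, counted from the minimum at the reactant end of the path, by 5.8 kcal/mol, both in electronic energy in the gas phase. For the two ends of the path the result is a reaction energy of 16.0 kcal/mol in electronic energy between the minima at the two ends of the path at ωB97M-V/def2-TZVP//B3LYP-D3(BJ)/def2-SVP in the gas phase.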